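`C(C1C[C@H](CCC)CCC=1NC(CCc1nc(no1)-c1ncc(OC[CH:7]=[CH2:2])[c:8]c1)=O)(O)=O`

How close do C8 and C7 stand at the transition state, and what does reaching that arrangement demand? Let us put the step on the board: `C(C1C[C@H](CCC)CCC=1NC(CCc1nc(no1)-c1ncc(OC[CH:7]=[CH2:2])[c:8]c1)=O)(O)=O>>O=C(C1C[C@@H](CCC=1NC(=O)CCc1onc(-c2c[c:8]3[C@@H:7]([CH2:2])COc3cn2)n1)CCC)O`. The step is a closure of a five-membered ring by an aryl radical on an allyl group.

Now we read the drawing. C8 is the radical carbon of the pyridine ring, and one of its neighbours is the ring carbon that carries the oxygen. That oxygen bears a methylene group, and the methylene group bears C7, which is double-bonded to the terminal carbon C2. The oxadiazole ring and the amide chain beyond it are attached to the pyridine ring at a carbon two bonds from C8.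

One bond forms, C7-C8. C2-C7 becomes single. None of the drawn bonds breaks. In the product, C7 is a member of the new ring, and C2 is a methylene end attached to it, carrying the radical.

We ask two things of the saddle point: how far apart are C7 and C8, and how long is C2-C7? The optimised structure shows C7-C8 measuring 2.28 Å at the transition state and a C2-C7 distance of 1.35 Å in the transition state. Beside that picture we place a C2-C7 distance of 1.32 Å at the path's reactant end and a C2-C7 distance of 1.48 Å at the path's product end. For the ring closure, the calculation shows a C7-C8 length of 1.52 Å at the path's product end.

What height does this arrangement demand, and where does the step finish? The zero is the path's first minimum, in gas-phase electronic energy. A neural network potential named OrbMol v2 yielded energies and geometries. In the calculation this step has a 3.5 kcal/mol barrier. The optimised minima give a reaction energy that comes to -32.2 kcal/mol between the two end minima. The path was followed from one starting conformer. The potential was built to copy ωB97M-V/def2-TZVPD.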